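The forecaster could see the drawn structures, the list of bonds that change, and the name of the method. It saw no energy, no geometry and no bond order. The starting material is `N[CH:2]1[N:3]=[N:4][O:8][CH2:7]1`, a ring of five atoms as drawn. C2 carries an amino group and is joined to N3. N3 is doubly bonded to N4, N4 is joined to O8, and O8 sits on the methylene carbon C7, which closes the ring back to C2. The products are `N[CH:2]=[CH2:7]` and `[N+:4](=[N-:3])=[O:8]`. To get there, C2-N3 breaks and C7-O8 breaks, while C2-C7 and N4-O8 each rise to a double bond. The three atoms N3, N4 and O8 leave as one piece.

The forecaster reasoned that the amino group on C2 would decide how evenly the two bonds stretch. It thought that C2 would turn partly cationic as C2-N3 lengthens, and that the lone pair of the amino group would spread that charge. N3 was expected to take up the matching negative charge. Although a C-O bond is polarised with carbon positive and oxygen negative, stretching C7-O8 ahead of the other bond would, in the forecaster's mistaken view, put negative charge on a plain methylene carbon and positive charge on oxygen. The forecaster judged that to be a poor arrangement. It therefore expected C2-N3 to be the more stretched bond at the transition state, and it expected C7-O8 to be the less stretched one. On the barrier, the forecaster argued that breaking two single bonds in one event should cost a good deal, and that the push from the amino group would only partly pay for it. With one bond expected to be well stretched and the other still fairly whole, the forecaster concluded that the transition state should lie midway between the two ends.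

Now the optimised geometries, bond by bond. The ring begins with a C2-N3 distance of 1.50 Å at the reactant end of the path, and the saddle point has a C2-N3 distance of 2.06 Å at the transition state. For this bond, the forecast of 2.30 Å for C2-N3 came out 0.24 Å too long. On the oxygen side the ring starts from a C7-O8 distance of 1.43 Å at the reactant end of the path and reaches a C7-O8 distance of 2.01 Å at the transition state. The forecast of 1.90 Å for C7-O8 came out 0.11 Å too short, which counts as a hit.

Lengths tell only part of how much bonding is left. A word on terms: by bond order is meant the Wiberg bond order in the IAO basis, by charge the IAO charge, at B3LYP-D3(BJ)/def2-SVP. In the calculation, the bond order of C2-N3 at the transition state, 0.39, and that of C7-O8, 0.39, are about the same. The atoms that stay bonded show C2-C7 with a bond order of 1.40 at the transition state, N4-N3 with a bond order of 2.06 and O8-N4 with a bond order of 1.35. Measured against the whole change, C2-N3 has made 57% of its change in bond order, and C7-O8 has made 59% of its change in bond order. As for the course of the path, along the path the bonds change in one stage. Where the saddle point lies between the two ends is the next question: the blind forecast that the transition state would be central holds: the transition state is central.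

That leaves the energies, and a convention for them: what follows is electronic energy at ωB97M-V/def2-TZVP on geometries from B3LYP-D3(BJ)/def2-SVP in the gas phase wherever nothing else is named, with each barrier counted from the minimum at the reactant end of the path. Between ring and fragments the calculation finds a reaction energy in electronic energy between the minima at the two ends of the path at ωB97M-V/def2-TZVP//B3LYP-D3(BJ)/def2-SVP in the gas phase that comes to 7.4 kcal/mol. The climb to the saddle point was evaluated with three methods on one set of geometries: the barrier in electronic energy above the minimum at the reactant end of the path in the gas phase, always with the saddle point and the minima on both sides as optimised at B3LYP-D3(BJ)/def2-SVP, comes to 30.8 kcal/mol at B3LYP-D3(BJ)/def2-SVP, 42.0 kcal/mol at M06-2X/def2-TZVP and 41.2 kcal/mol at ωB97M-V/def2-TZVP. Against the last of these values, the blind forecast of 32.0 kcal/mol for the barrier in electronic energy above the minimum at the reactant end of the path at ωB97M-V/def2-TZVP//B3LYP-D3(BJ)/def2-SVP in the gas phase came out 9.2 kcal/mol too low.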